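The forecaster had before it the two drawn structures, `[CH2:4]=[CH:2][O:8][CH2:1][C:7](=[CH2:9])c1ccc(C)cc1` and `C=C(CCC=O)c1ccc(C)cc1`, the list of bonds that change, and the level and medium of the calculation. It had no energy, no optimised geometry and no bond order. What follows sets its reasoning beside the computed path, item by item.

The drawn structures already fix the skeleton of the step. C1 is a methylene group joined to O8 on one side and to C7 on the other. C7 carries the para-tolyl ring and a terminal methylene, C9. O8 is joined to C2, and C2 to the terminal methylene C4. In the product O8-C1 is broken and C4-C9 is a new bond. C2-O8 rises to a double bond, so that C2 becomes an aldehyde carbon, and C1-C7 rises to a double bond as well. C4-C2 drops to a single bond, and C7-C9 drops to a single bond. The atoms C1, O8, C2, C4, C9 and C7 are the ones that reorganise.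

On the barrier, the forecaster reasoned that the tolyl group stays conjugated with a double bond at C7 on both sides of the step. It thought that an aryl group on the central carbon of the allyl fragment could stabilise the delocalised character there a little. The forecaster judged that the unsubstituted vinyl ether end would not polarise the reorganisation strongly. It therefore expected a barrier close to that of the parent system, nudged slightly downward by the aryl group. On the geometry, the forecaster pictured the carbon-oxygen bond as distinctly stretched, and it expected the new carbon-carbon contact to be still long. The forecaster reasoned that breaking would be roughly midway and that forming would be somewhat short of that, so it expected a central transition state.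

The optimised saddle point is a ring of six reacting atoms in a chair shape, with a single imaginary frequency of 468i cm-1. The new carbon-carbon contact comes up with C4-C9 measuring 2.33 Å at the transition state, against C4-C9 measuring 1.54 Å at the product end of the path. For this distance, the blind forecast of 2.25 Å for C4-C9 at the transition state was 0.08 Å too short, which counts as a hit. The ether bond starts with O8-C1 measuring 1.43 Å at the reactant end of the path, and the calculation finds O8-C1 measuring 1.90 Å at the transition state. The forecast of 1.92 Å for O8-C1 was 0.02 Å too long, which counts as a hit.

Lengths alone do not say how far each bond has come, and for that a convention is needed: the charges are IAO charges and the bond orders are of Wiberg's kind, in the IAO basis, at B3LYP-D3(BJ)/def2-SVP. The saddle point shows a bond order of 0.32 for C4-C9 at the transition state and a bond order of 0.45 for O8-C1. Expressed as progress, C4-C9 has made 32% of its change in bond order, while O8-C1 has made 51% of its change in bond order. The four bonds that only change their order are caught between single and double, with a bond order of 1.37 for C2-O8 and a bond order of 1.34 for C1-C7 on one hand, and a bond order of 1.53 for C4-C2 and a bond order of 1.49 for C7-C9 on the other. Along the path the bonds change in one stage. In the same analysis, the two forming and breaking bonds have made 42% of their change in bond order on average at the transition state. As to where the saddle point lies on the path, the blind forecast that the transition state would be central holds: the saddle point is central.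

The charges at the oxygen atom give a further view of the same structure: the analysis assigns -0.33 e on O8 at the reactant end of the path and -0.42 e on O8 at the transition state.

There remain the energies, and their convention is stated once: barriers are counted from the minimum at the reactant end of the path; unless something else is named they are given in free energy (harmonic, 1 M), in the gas phase, at PBE0-D3(BJ)/def2-TZVP//B3LYP-D3(BJ)/def2-SVP. Between the end points, the computed path has a reaction energy of -19.7 kcal/mol in free energy (harmonic, 1 M) between the minima at the two ends of the path at PBE0-D3(BJ)/def2-TZVP//B3LYP-D3(BJ)/def2-SVP in the gas phase. The climb to the chair saddle point comes out as a 26.6 kcal/mol barrier in free energy (harmonic, 1 M) above the minimum at the reactant end of the path at PBE0-D3(BJ)/def2-TZVP//B3LYP-D3(BJ)/def2-SVP in the gas phase. Set against that number, the blind forecast of 28.0 kcal/mol for the barrier in free energy (harmonic, 1 M) above the minimum at the reactant end of the path at PBE0-D3(BJ)/def2-TZVP//B3LYP-D3(BJ)/def2-SVP in the gas phase was 1.4 kcal/mol too high, which counts as a hit.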